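Which groups sit on or next to the reacting atoms? In `[F:3][C:7][F:5]`, a molecule of three atoms, the carbon C7 bears two fluorine atoms, F3 and F5, and these are its only neighbours. In `FC(F)(F)[C:9]#[C:2]c1ccc(Cl)cc1`, C9 and C2 are joined by a triple bond. C9 bears a trifluoromethyl group, whose carbon is the atom next to C9 on that side. C2 bears a benzene ring, and a chlorine atom stands para to C2 on that ring. Neither alkyne carbon bears a hydrogen, and the two ends of the triple bond carry different groups.

What is the step as drawn? The two molecules and their product are written as `[F:3][C:7][F:5].FC(F)(F)[C:9]#[C:2]c1ccc(Cl)cc1>>FC(F)(F)[C:9]1=[C:2](c2ccc(Cl)cc2)[C@:7]1([F:3])[F:5]`.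

As drawn, from left to right, this step is an addition of a singlet carbene to an alkyne (a cyclopropene forms).

Which bonds change between the labelled atoms? Two bonds form: C7-C9 and C7-C2. C7 is the one atom that binds to both alkyne carbons. C9-C2 drops to a double bond.

What is new in the product? The molecule `FC(F)(F)[C:9]1=[C:2](c2ccc(Cl)cc2)[C:7]1([F:3])[F:5]` holds a three-membered ring of C7, C9 and C2. C7 now has four neighbours: F3, F5, C9 and C2. C9 and C2, each with its group from the alkyne, are joined by the double bond of the ring.

The two barriers told here count from the separated molecules; in this class two molecules meet at the saddle point; all at B3LYP-D3(BJ)/def2-SVP in the gas phase, the geometries and harmonic frequencies too.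

At absolute zero the vibrations still hold energy, the zero-point energy; its change up to the saddle point corrects the electronic barrier.

For this step the calculation gives 5.6 kcal/mol in electronic energy and 6.4 kcal/mol with zero-point energy: its correction is +0.8 kcal/mol.

The class is counted over 94 steps: their median correction is +0.8 kcal/mol, and four in five of them fall between +0.6 kcal/mol and +0.9 kcal/mol; the step told here lies inside that range.

The rule to carry over: electronic barrier plus 0.8 kcal/mol gives the barrier with zero-point energy, within 0.2 kcal/mol for at least four in five counted steps.

5.6 kcal/mol plus 0.8 kcal/mol makes 6.4 kcal/mol; computed: 6.4 kcal/mol; the gap, 0.0 kcal/mol, lies inside the margin. On the same geometries the more reliable ωB97M-V/def2-TZVP gives this step an electronic barrier of 12.9 kcal/mol.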